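The bonds to be made and broken are read from the labelled reaction `C[C:4](=[O:5])[C:7](c1ccco1)=[C:10]=[O:8].C[C:1]#[CH:9]>>C[c:4]1[o:5][c:1](C)[cH:9][c:10](=[O:8])[c:7]1-c1ccco1`. As drawn, from left to right, this step is a [4+2] cycloaddition of an alpha-oxoketene with an alkyne to a 4H-pyran-4-one. Two bonds have to be made, O5-C1 and C10-C9, and each joins an atom of one reactant to an atom of the other. The reactant `C[C:4](=[O:5])[C:7](=[C:10]=[O:8])c1ccco1` is a ketene: C10 is double-bonded to both C7 and O8. C7 carries a furan ring, attached through the ring carbon next to the furan oxygen, and an acetyl group whose carbonyl carbon is C4, with O5 as its oxygen and a methyl group as its other substituent. In the partner `[CH:9]#[C:1]C`, propyne, C1 is the internal alkyne carbon and bears a methyl group, while C9 is the terminal carbon and bears a hydrogen. No link between two atoms is gone on the product side. O5-C4 drops to a single bond, C7-C10 drops to a single bond, C1-C9 drops to a double bond, and C4-C7 rises to a double bond. The product `C[c:1]1[cH:9][c:10](=[O:8])[c:7](-c2ccco2)[c:4](C)[o:5]1` has a six-membered ring of C4, O5, C1, C9, C10 and C7. Methyl groups stand on C4 and C1, the two ring carbons bonded to O5. C10 is the ring carbonyl carbon, bearing O8, and C7, between C10 and C4, bears the furan ring. A reaction energy is the difference between the separate, relaxed molecules of the two sides; the two levels differ in how the energy is computed, not in the structures: the geometries are those of B3LYP-D3(BJ)/def2-SVP; the comparison is of electronic energies in the gas phase. For this step the calculation gives a reaction energy of -67.2 kcal/mol at B3LYP-D3(BJ)/def2-SVP and of -59.9 kcal/mol at ωB97M-V/def2-TZVP; that is a shift of +7.3 kcal/mol. For this class (277 counted steps), the median shift is +6.0 kcal/mol and eight of ten fall between +4.5 kcal/mol and +7.2 kcal/mol; among those counted, this step lies over that span. On a further step of the class, the estimate of the reaction energy at ωB97M-V/def2-TZVP is the value at B3LYP-D3(BJ)/def2-SVP plus 6.0 kcal/mol, allowing 1.5 kcal/mol (how far that span reaches from its median); such a margin covers the move from one level to the other and says nothing of the error left at the second. For this step the rule yields -67.2 kcal/mol plus 6.0 kcal/mol, that is -61.2 kcal/mol; the calculation at ωB97M-V/def2-TZVP has -59.9 kcal/mol; the two values lie 1.3 kcal/mol apart, inside the margin; a step beyond the span's end nearer the median can still lie inside the margin, which is the span's longer side.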